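Note to self, structures before anything else. One partner is `C/[CH:9]=[N+:7]1\CCC(=O)[N-:8]1`. C9 carries a methyl group and one hydrogen, and it is double-bonded to N7. N7 has the formal plus charge. N8, its neighbour, has the formal minus charge and is bonded to the carbonyl carbon of the ring. Two methylene groups link that carbonyl carbon back to N7. The ring in this partner has five members.

The other partner is `N#CC[N:4]=[CH2:2]`. C2 is a methylene end, double-bonded to N4. N4 carries the cyanomethyl group, with the cyano group one carbon away from N4.

The product as drawn is `C[C@H:9]1[N:7]2CCC(=O)[N:8]2[N:4](CC#N)[CH2:2]1`. Two bonds form, C9-C2 and N8-N4. C9-N7 drops to a single bond, and C2-N4 drops to a single bond. The new ring runs through C9, N7, N8, N4 and C2. The methyl group stays on C9, the cyanomethyl group stays on N4, and N7 and N8 stay bonded to each other. The formal charges of the partner are gone in the drawing of the product.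

As drawn, from left to right, this step is a 1,3-dipolar cycloaddition of an azomethine imine to an imine.

This way round is one of two ways in which these two partners could add; calculation alone does not settle which way such partners take in an experiment.

Conventions for the numbers below. Unless something else is named, an energy here is an electronic energy at B3LYP-D3(BJ)/def2-SVP in the gas phase and a barrier is counted from the complex of the two partners. Charges are IAO charges and bond orders are Wiberg bond orders in the IAO basis. The path runs in one stage.

The pairs to watch are C9 with C2 and N8 with N4. 1% of the way along the stretch of the path in which the bonds change, the electronic energy at B3LYP-D3(BJ)/def2-SVP in the gas phase lies 4.2 kcal/mol above the complex of the two partners; C9-C2 measures 2.63 Å (bond order 0.06), N8-N4 measures 2.61 Å (0.04).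

The transition state is exo: the cyanomethyl group on N4 points away from N7, the dipole's middle atom. Where does the transition state lie on the path? 35% of the stretch of the path in which the bonds change lies before the transition state. How far have the forming bonds come at that point? Early or late is judged here by the bond orders: on average the two forming bonds have come 41% of their way at the transition state (early under 40%, late over 60%), which makes it central; the place on the way, in per cent of the stretch, is a second measure. How high does the path stand there? The calculation gives a barrier that comes to 16.1 kcal/mol in electronic energy above the complex of the two partners at B3LYP-D3(BJ)/def2-SVP in the gas phase. Beside it stands a barrier that comes to 19.4 kcal/mol in electronic energy above the complex of the two partners at ωB97M-V/def2-TZVP//B3LYP-D3(BJ)/def2-SVP in the gas phase.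

C9-C2 and N8-N4 are the bonds to read once more. 99% of the way along the stretch of the path in which the bonds change, the electronic energy at B3LYP-D3(BJ)/def2-SVP in the gas phase lies 1.1 kcal/mol below the complex of the two partners; C9-C2 measures 1.55 Å (bond order 0.96), N8-N4 measures 1.50 Å (0.90). The path goes on beyond the point at 99% of that stretch: the energy there is still 2.9 kcal/mol above the minimum at the product end of the path. The step comes out with a reaction energy of -4.0 kcal/mol in electronic energy between the minima at the two ends of the path at B3LYP-D3(BJ)/def2-SVP in the gas phase.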